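`CC(C)(C)O[C:8]1=[CH:5][C:2](=O)[C:4]1(C)C`

The reactant is a four-membered ring. A tert-butoxy group sits on C8, and C8 carries a double bond to C5, which bears one hydrogen. C2 is the carbonyl carbon, bonded to C5 on one side and to C4 on the other. C4 carries two methyl groups and is also bonded to C8. Drawn in full, the step is `CC(C)(C)O[C:8]1=[CH:5][C:2](=O)[C:4]1(C)C>>CC(C)(C)O[C:8]([CH:5]=[C:2]=O)=[C:4](C)C`.

Setting the two sides against each other settles which bonds change. C2-C4 breaks. C2-C5 rises to a double bond, C8-C4 rises to a double bond, and C5-C8 drops to a single bond.

The step drawn here, read from left to right, is an electrocyclic ring opening of a cyclobutenone to a vinylketene.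

How high is the barrier of this step? And does one saddle point carry one number, or several, depending on the kind of energy and the starting point of the count? A convention comes first: barriers are counted from the reactant at its lowest located minimum; unless something else is named they are given in electronic energy, in the gas phase, at ωB97M-V/def2-TZVP//B3LYP-D3(BJ)/def2-SVP. On that footing, the calculation finds a barrier in electronic energy above the reactant at its lowest located minimum at ωB97M-V/def2-TZVP//B3LYP-D3(BJ)/def2-SVP in the gas phase that comes to 31.7 kcal/mol.

What happens once the vibrations enter? The step then has a barrier in electronic energy with zero-point energy above the reactant at its lowest located minimum at ωB97M-V/def2-TZVP//B3LYP-D3(BJ)/def2-SVP in the gas phase that comes to 30.0 kcal/mol.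

Where does enthalpy place it? For this step, the computed value is a barrier in enthalpy above the reactant at its lowest located minimum at ωB97M-V/def2-TZVP//B3LYP-D3(BJ)/def2-SVP in the gas phase that comes to 30.0 kcal/mol.

And free energy? This step has a barrier in free energy (harmonic, 1 atm) above the reactant at its lowest located minimum at ωB97M-V/def2-TZVP//B3LYP-D3(BJ)/def2-SVP in the gas phase that comes to 29.9 kcal/mol. The same question can also be put at the level of the geometries. There, going from electronic energy to free energy (harmonic, 1 atm) at B3LYP-D3(BJ)/def2-SVP in the gas phase lowers the barrier, counted from the reactant at its lowest located minimum, by 1.8 kcal/mol.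

How are the soft vibrations handled? The treatment of low modes after Grimme gives each vibration an entropy between that of a harmonic oscillator and that of a free rotor, closer to the rotor the softer the vibration, while zero-point energy and enthalpy stay harmonic. With this treatment the step has a barrier in free energy (low modes after Grimme, 1 atm) above the reactant at its lowest located minimum at ωB97M-V/def2-TZVP//B3LYP-D3(BJ)/def2-SVP in the gas phase that comes to 30.0 kcal/mol.

What of the standard state? For harmonic modes the calculation reports a barrier in free energy (harmonic, 1 M) above the reactant at its lowest located minimum at ωB97M-V/def2-TZVP//B3LYP-D3(BJ)/def2-SVP in the gas phase that comes to 29.9 kcal/mol. For low modes after Grimme the step has a barrier in free energy (low modes after Grimme, 1 M) above the reactant at its lowest located minimum at ωB97M-V/def2-TZVP//B3LYP-D3(BJ)/def2-SVP in the gas phase that comes to 30.0 kcal/mol.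

From where is the barrier counted? Every value so far starts at the reactant's lowest minimum. The path has a starting point of its own, the minimum at its reactant end, and from there the step has a barrier in electronic energy above the minimum at the reactant end of the path at ωB97M-V/def2-TZVP//B3LYP-D3(BJ)/def2-SVP in the gas phase that comes to 31.7 kcal/mol.

Where does the step lead?

The step has a reaction energy in electronic energy between the minima at the two ends of the path at ωB97M-V/def2-TZVP//B3LYP-D3(BJ)/def2-SVP in the gas phase that comes to 9.1 kcal/mol.

It also has a reaction energy in electronic energy between the minima at the two ends of the path at B3LYP-D3(BJ)/def2-SVP in the gas phase that comes to 6.6 kcal/mol.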